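In the azide `COC(=O)[N:1]=[N+:5]=[N-:8]`, an ester group sits directly on N1, one end of the nitrogen chain N1, N5, N8. N5 carries the formal positive charge, and N8, the other end, carries the formal negative charge and bears no substituent. In propene, `[CH2:3]=[CH:2]C`, a methyl group sits on C2 of the double bond, and C3 is a bare methylene end. Each alkene carbon can bond to either end of the azide, and two paths start from the same pair of molecules. The substituted carbon at substituted nitrogen path joins C2 to N1 and C3 to N8: `COC(=O)[N:1]=[N+:5]=[N-:8].C[CH:2]=[CH2:3]>>COC(=O)[N:1]1[N:5]=[N:8][CH2:3][C@H:2]1C`. The substituted carbon at terminal nitrogen path joins C3 to N1 and C2 to N8: `COC(=O)[N:1]=[N+:5]=[N-:8].C[CH:2]=[CH2:3]>>COC(=O)[N:1]1[N:5]=[N:8][C@H:2](C)[CH2:3]1`. On each path two new bonds form and a five-membered ring closes. In the drawing, C2-C3 and N1-N5 each drop to a single bond. The two rings differ in the place of the methyl group: `COC(=O)[N:1]1[N:5]=[N:8][CH2:3][C@H:2]1C` has it on the ring carbon bonded to N1, and `COC(=O)[N:1]1[CH2:3][C@@H:2](C)[N:8]=[N:5]1` has it on the ring carbon bonded to N8.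

The forecaster reasoned that the ester group would make the azide electron-poor and that propene would act as a mildly electron-rich partner. The forecaster expected that the filled alkene orbital would donate into the empty azide orbital. It thought that the filled orbital would have its larger coefficient on C3 and that the empty orbital would be concentrated on N8. The forecaster argued that the best match would therefore pair C3 with N8 and C2 with N1. The forecaster thought that the methyl group would then stabilise positive character developing at C2. The rival pairing would sacrifice that match and would put partial positive character on the unsubstituted carbon. The forecaster judged that the methyl group next to the ester would carry only a small cost, since the ester could rotate away. The forecaster expected that the path joining C2 to N1 would have the lower barrier. The forecaster guessed a size for the gap as well.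

The setting, unless another is named: electronic energy, ωB97M-V/def2-TZVP//B3LYP-D3(BJ)/def2-SVP, the gas phase, with a barrier measured from the separated molecules. The blind forecast that the substituted carbon at substituted nitrogen path would have the lower barrier holds: the barrier in electronic energy above the separated molecules at ωB97M-V/def2-TZVP//B3LYP-D3(BJ)/def2-SVP in the gas phase on the substituted carbon at substituted nitrogen path, 19.9 kcal/mol, is lower than that on the substituted carbon at terminal nitrogen path, 21.1 kcal/mol. The blind forecast of 2.0 kcal/mol for the gap by which the substituted carbon at substituted nitrogen path would lie below the other, both barriers taken in electronic energy above the separated molecules at ωB97M-V/def2-TZVP//B3LYP-D3(BJ)/def2-SVP in the gas phase, came out 0.8 kcal/mol too large, which counts as a hit.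

What do the two saddle points look like? On each path the reacting atoms form a ring of five atoms at the transition state. By bond order is meant the Wiberg bond order in the IAO basis, at B3LYP-D3(BJ)/def2-SVP. Now the path that joins C2 to N1. N1-C2 at the transition state of the substituted carbon at substituted nitrogen path, 2.21 Å, is longer than N8-C3, 2.14 Å. At this point N1-C2 has covered 29% of the way to its product bond order at the transition state of the substituted carbon at substituted nitrogen path, and N8-C3 has covered 37% of the way to its product bond order. Next comes the path that joins C3 to N1. N1-C3 at the transition state of the substituted carbon at terminal nitrogen path, 2.17 Å, and N8-C2, 2.15 Å, are about the same. Here N1-C3 has covered 32% of the way to its product bond order at the transition state of the substituted carbon at terminal nitrogen path, and N8-C2 has covered 36% of the way to its product bond order. On the position of the saddle point along each path, the transition state is early in both paths.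

The two rings themselves come next, and the reaction energy in electronic energy between the separate, relaxed molecules of the two sides at ωB97M-V/def2-TZVP//B3LYP-D3(BJ)/def2-SVP in the gas phase on the substituted carbon at terminal nitrogen path, -32.2 kcal/mol, and that on the substituted carbon at substituted nitrogen path, -32.5 kcal/mol, are about the same. Between the two saddle points the calculation gives a clear ordering: the substituted carbon at substituted nitrogen path is favoured over the substituted carbon at terminal nitrogen path, of the paths computed, and the barrier in electronic energy above the separated molecules at ωB97M-V/def2-TZVP//B3LYP-D3(BJ)/def2-SVP in the gas phase of the substituted carbon at substituted nitrogen path lies 1.2 kcal/mol below that of the substituted carbon at terminal nitrogen path. The same pair of saddle points has a second pair of barriers: the barrier in electronic energy above the separated molecules at B3LYP-D3(BJ)/def2-SVP in the gas phase on the substituted carbon at terminal nitrogen path, 13.9 kcal/mol, is higher than that on the substituted carbon at substituted nitrogen path, 12.6 kcal/mol.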